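Bonds to make and break, from the drawing on the board: `C1c2c3c(c4c(C(NC4)=O)c2-c2c(C1)[c:4]c(cc2)OC[CH:5]=[CH2:6])c1ccccc1[nH]3>>c1cc2OC[C@H:5]([c:4]2c2c1-c1c3C(=O)NCc3c3c4c([nH]c3c1CC2)cccc4)[CH2:6]`. C5-C4 forms. The drawing shows no bond that breaks. C6-C5 becomes single. In kind, the step is a closure of a five-membered ring by an aryl radical onto an allyl group.

Let us read the surroundings of those atoms. C4 is the ring carbon with the open valence. On one side it has the ring carbon that bears the oxygen of the allyl group, and on the other the ring carbon that carries the two-carbon bridge. From that oxygen a methylene group leads to C5, which bears one hydrogen, and C6 is the terminal methylene of the double bond. The chain on the oxygen is therefore tied to the neighbour of C4, and the new bond closes a ring through that oxygen. In the product, C5 carries C6 as a methylene group outside the new ring, and C6 has the open valence.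

Two questions about the transition state, then. How far apart are C5 and C4 there? And how far has C6-C5 gone from a double bond toward a single one? The calculation gives C5-C4 measuring 2.32 Å at the saddle point and C6-C5 at 1.34 Å at the transition state. Beside these we write C6-C5 at 1.32 Å at the start of the path, and on the other side of the board C6-C5 at 1.48 Å at the product end and C5-C4 at 1.52 Å at the path's end.

Now the energies: how large is the barrier, and where does the step end? One note before we answer: gas-phase electronic energy is meant, counted from the path's first minimum. A neural network potential named OrbMol v2 gave energies and coordinates. For this closure the computation finds a barrier of 2.6 kcal/mol. For the balance of the whole step we write down a reaction energy of -33.4 kcal/mol between the minima at either end. The path was traced from one initial conformer. The potential was fitted to ωB97M-V in def2-TZVPD.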